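The reactants `C[Si](C)(C)[C@@H:3]1[C:8](=O)[CH:7]=[C:2]1C1CC1` and `COC[C:2]1=[CH:7][C:8](=O)[C@@H:3]1[Si](C)(C)C` are four-membered rings, each with a carbonyl group, a ring double bond and a trimethylsilyl group. The trimethylsilyl group stands on C3, the carbonyl carbon is C8, and the ring double bond joins C7 and C2. The group that varies stands on C2, the carbon bonded to C3. The cyclopropyl group joins C2 through a ring carbon; the methoxymethyl group joins it through a methylene carbon, with the oxygen beyond that carbon. Nothing else differs between the two molecules except the configuration drawn at C3, which does not matter here, as the two enantiomers of each react alike.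

The cyclopropyl member reacts as drawn in `C[Si](C)(C)[C@@H:3]1[C:8](=O)[CH:7]=[C:2]1C1CC1>>C[Si](C)(C)/[CH:3]=[C:2](\C1CC1)[CH:7]=[C:8]=O`, and the methoxymethyl member as drawn in `COC[C:2]1=[CH:7][C:8](=O)[C@@H:3]1[Si](C)(C)C>>COC/[C:2]([CH:7]=[C:8]=O)=[CH:3]\[Si](C)(C)C`. C8-C3 breaks and the ring opens. C2-C3 rises to a double bond, C8-C7 rises to a double bond, and C7-C2 drops to a single bond. Each product is an open chain with a ketene end at C8, and the trimethylsilyl group stays on C3. C2 neither gains nor loses a neighbour, and it stands one bond away from C3, an end of the breaking bond.

Three questions are open for a change at this position. What does it do to the barrier? What does it do to the breaking bond at the saddle point? Where does each ring opening end?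

The level is ωB97M-V/def2-TZVP//B3LYP-D3(BJ)/def2-SVP in the gas phase and the energies are given in electronic energy, unless something else is named; a barrier is counted from the reactant at its lowest located minimum. Turning to the barrier, from the methoxymethyl member to the cyclopropyl member the barrier in electronic energy above the reactant at its lowest located minimum at ωB97M-V/def2-TZVP//B3LYP-D3(BJ)/def2-SVP in the gas phase goes down by 1.4 kcal/mol, from 28.9 kcal/mol to 27.5 kcal/mol.

How long is C8-C3 at each saddle point, and how far has its bond order changed there? The bond orders are of Wiberg's kind, in the IAO basis, at B3LYP-D3(BJ)/def2-SVP. The two members are about the same in the C8-C3 distance and the share of its change in bond order that C8-C3 has made, all at the transition state. Where on the path does each saddle point stand? In the calculation, the transition state is central in both members.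

Now the end of each path, the open chain with its ketene. The reaction energy in electronic energy between the reactant and the product, each at its lowest located minimum at ωB97M-V/def2-TZVP//B3LYP-D3(BJ)/def2-SVP in the gas phase for the methoxymethyl member, -2.2 kcal/mol, is lower than that for the cyclopropyl member, 2.9 kcal/mol.

And the barriers at the level that supplied the geometries? The barrier in electronic energy above the reactant at its lowest located minimum at B3LYP-D3(BJ)/def2-SVP in the gas phase for the methoxymethyl member, 26.0 kcal/mol, and that for the cyclopropyl member, 25.1 kcal/mol, are about the same.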